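In `O[C:9](O)=[O:4].O=[C:3](O)[OH:2]>>O=[C:3](O)[O:4][C:9](O)(O)[OH:2]`, the bonds to make are C9-O2 and C3-O4, and the bond to break is C3-O2. Sorted by what happens to the bonds, this step stands with steps that start from two molecules, from a public data set, recomputed alike, in which likewise two carbon-oxygen bonds form, a carbon-oxygen bond breaks and a carbon-oxygen double bond becomes a single bond. The sorting looks at the changing bonds and at which of them share an atom, at nothing beyond in the molecules; the members hold up to 10 non-hydrogen atoms. Both reactants are carbonic acid, drawn as two separate molecules. In one of them, C9 carries two hydroxyl groups and a double bond to O4. In the other, C3 carries a double bond to an unlabelled oxygen, an unlabelled hydroxyl group and the hydroxyl oxygen O2. Each molecule brings one carbon and one oxygen to the reaction: C9 with O4, C3 with O2. C9-O4 drops to a single bond. The reacting atoms C3, O2, C9 and O4 form a ring of four atoms at the saddle point. What is new in the product is an oxygen bridge: O4 links C3 and C9. C3 bears that bridge, a double bond to oxygen and one hydroxyl group. C9 bears the bridge and three hydroxyl groups, one of them O2 with its hydrogen, and carries four single bonds to oxygen. Both barriers are electronic energies in the gas phase, counted from the separated molecules, on geometries from B3LYP-D3(BJ)/def2-SVP. +2.4 kcal/mol: by so much this step's barrier moves from B3LYP-D3(BJ)/def2-SVP, 54.7 kcal/mol, to ωB97M-V/def2-TZVP, 57.1 kcal/mol. Over 102 steps of the class, computed alike, that change has a median of +2.9 kcal/mol; its middle eight tenths run from +1.4 kcal/mol to +4.6 kcal/mol: this step lies inside that span. The barrier at ωB97M-V/def2-TZVP of a next step computed alike is estimated by its barrier at B3LYP-D3(BJ)/def2-SVP with the class's median added, give or take 1.7 kcal/mol: eight of ten or more of the counted steps lay inside. With nothing added this step's barriers at B3LYP-D3(BJ)/def2-SVP and at ωB97M-V/def2-TZVP lie 2.4 kcal/mol apart; with the median added the sum reads 57.6 kcal/mol and misses by 0.5 kcal/mol: within the allowance. This step is itself among the 102 steps counted.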